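The structures of `c1ccc(Cc2ccc[n:9][c:5]2[N:3]=[N+:6]=[N-:2])cc1>>c1ccc(Cc2ccc[n:9]3[n:2][n:6][n:3][c:5]23)cc1` place an azide group on C5 of a pyridine ring, directly beside the ring nitrogen N9. The ring carbon on the other side of C5 bears a benzyl group, which stands outside the reacting atoms. The azide chain runs from C5 through N3 and N6 to the terminal atom N2. As drawn, N6 carries a formal positive charge and N2 a formal negative one, while the product carries no formal charges. The one new bond is N9-N2, which joins the end of the chain to the ring nitrogen. The product therefore has a five-membered ring of four nitrogens and one carbon, fused to the six-membered ring.

As drawn, from left to right, this step is an azide-tetrazole ring closure.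

Several questions are open. How high is the saddle point on the way to the new ring? Does that height move with the kind of energy in which it is quoted? From which point is it counted? And where does the step end?

To begin with the convention, the level is ωB97M-V/def2-TZVP//B3LYP-D3(BJ)/def2-SVP in the gas phase and the energies are given in electronic energy, unless something else is named; a barrier is counted from the reactant at its lowest located minimum. The ring closure meets a barrier of 19.2 kcal/mol in electronic energy above the reactant at its lowest located minimum at ωB97M-V/def2-TZVP//B3LYP-D3(BJ)/def2-SVP in the gas phase.

The first correction to this bare electronic figure is vibrational. Zero-point energy is the vibrational energy that a molecule retains even in its lowest vibrational state. With this term, the calculation arrives at a barrier of 18.8 kcal/mol in electronic energy with zero-point energy above the reactant at its lowest located minimum at ωB97M-V/def2-TZVP//B3LYP-D3(BJ)/def2-SVP in the gas phase. At the geometry level, going from electronic energy to electronic energy with zero-point energy at B3LYP-D3(BJ)/def2-SVP in the gas phase moves the barrier, counted from the reactant at its lowest located minimum, by 0.4 kcal/mol, which counts as about the same.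

Enthalpy is the next kind of energy, and the saddle point then stands at a barrier of 18.2 kcal/mol in enthalpy above the reactant at its lowest located minimum at ωB97M-V/def2-TZVP//B3LYP-D3(BJ)/def2-SVP in the gas phase. Free energy comes after it, first with every mode treated as harmonic, which yields a barrier of 20.0 kcal/mol in free energy (harmonic, 1 atm) above the reactant at its lowest located minimum at ωB97M-V/def2-TZVP//B3LYP-D3(BJ)/def2-SVP in the gas phase. Treating the low modes after Grimme yields a barrier of 19.6 kcal/mol in free energy (low modes after Grimme, 1 atm) above the reactant at its lowest located minimum at ωB97M-V/def2-TZVP//B3LYP-D3(BJ)/def2-SVP in the gas phase.

The standard state remains. For the harmonic treatment, the other standard state comes with a barrier of 20.0 kcal/mol in free energy (harmonic, 1 M) above the reactant at its lowest located minimum at ωB97M-V/def2-TZVP//B3LYP-D3(BJ)/def2-SVP in the gas phase. For the treatment of the low modes after Grimme, the corresponding figure is a barrier of 19.6 kcal/mol in free energy (low modes after Grimme, 1 M) above the reactant at its lowest located minimum at ωB97M-V/def2-TZVP//B3LYP-D3(BJ)/def2-SVP in the gas phase. Measured against the bare electronic energy at the geometry level, going from electronic energy to free energy (low modes after Grimme, 1 M) at B3LYP-D3(BJ)/def2-SVP in the gas phase moves the barrier, counted from the reactant at its lowest located minimum, by 0.4 kcal/mol, which counts as about the same.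

The starting point of the count is a separate matter. The path itself begins at a minimum, and that minimum is a zero of its own. Counted from there, the calculation has a barrier of 19.0 kcal/mol in electronic energy above the minimum at the reactant end of the path at ωB97M-V/def2-TZVP//B3LYP-D3(BJ)/def2-SVP in the gas phase.

What remains is where the step leads. The step comes with a reaction energy of -6.5 kcal/mol in electronic energy between the minima at the two ends of the path at ωB97M-V/def2-TZVP//B3LYP-D3(BJ)/def2-SVP in the gas phase. The same path has a reaction energy of -0.8 kcal/mol in electronic energy between the minima at the two ends of the path at B3LYP-D3(BJ)/def2-SVP in the gas phase.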